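Everything needed to start can be read off the drawn structures. Partner A is `[CH2-:4][N+:9]#[C:3]C(C)(C)C`, which bears C3, C4 and N9, and partner B is `N#C[C:5]#[C:6]C#N`, which bears C5 and C6. In partner A a tert-butyl group sits on C3, the nitrogen N9 carries the formal positive charge, and the methylene carbon C4 carries the formal negative charge. In partner B each of the two alkyne carbons bears one cyano group, so the two ends of the triple bond are alike. Two bonds have to form, C3-C5 and C4-C6, and nothing breaks. The product `CC(C)(C)C1=NCC(C#N)=C1C#N` is a five-membered ring holding a carbon-nitrogen double bond, a methylene group and a carbon-carbon double bond that keeps both cyano groups.

From the structures one would expect both new bonds to close in a single transition state. The forecaster reasoned that the highest occupied orbital of the ylide is concentrated on C4 (probably a mistake, as in simple nitrile ylides it is usually largest on the nitrile carbon, here C3), and that the two cyano groups put the lowest empty orbital of the alkyne very low and spread it evenly over C5 and C6. To the forecaster any unevenness should come from the ylide alone, since the alkyne is symmetric. It reasoned that C4 would bind ahead of C3, which it thought less nucleophilic, on that probably mistaken view of the ylide's orbital, and shielded by the tert-butyl group. The barrier was expected to be low, because charge transfer should offset the cost of bending both partners.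

Which orbital pairing counts is the opening question for the calculation: the gap from the HOMO of partner A to the LUMO of partner B at B3LYP-D3(BJ)/def2-SVP, 2.0 eV, is smaller than the gap from the HOMO of partner B to the LUMO of partner A at B3LYP-D3(BJ)/def2-SVP, 8.9 eV. Which partner gives electrons? In this text by bond order is meant the Wiberg bond order in the IAO basis, by charge the IAO charge, at B3LYP-D3(BJ)/def2-SVP. At the saddle point partner A has given up 0.27 e of charge at the transition state. The reacting atoms form a ring of five atoms there, and C3-C5 at the transition state, 2.51 Å, is shorter than C4-C6, 2.63 Å. For the bond at the tert-butyl end, the blind forecast of 2.55 Å for C3-C5 at the transition state is 0.04 Å longer than the calculated value and counts as a hit. At the methylene end, the forecast of 2.25 Å for C4-C6 is 0.38 Å shorter than the calculated value.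

How far has each bond come? In the optimised structure C3-C5 stands at 10% of its change in bond order, and C4-C6 stands at 10% of its change in bond order. The blind forecast that C4-C6 would be further along than C3-C5 at the transition state does not hold: C3-C5 and C4-C6 are about equally far along at the transition state. As to its place along the path, the transition state is early.

Now the energies: what follows is electronic energy at ωB97M-V/def2-TZVP on geometries from B3LYP-D3(BJ)/def2-SVP in the gas phase wherever nothing else is named, with each barrier counted from the complex of the two partners. The climb to the saddle point is a barrier in electronic energy above the complex of the two partners at ωB97M-V/def2-TZVP//B3LYP-D3(BJ)/def2-SVP in the gas phase that comes to 0.5 kcal/mol. Regarding that height, the blind forecast of 9.0 kcal/mol for the barrier in electronic energy above the complex of the two partners at ωB97M-V/def2-TZVP//B3LYP-D3(BJ)/def2-SVP in the gas phase lies 8.5 kcal/mol over the calculated value. The step ends with a reaction energy in electronic energy between the minima at the two ends of the path at ωB97M-V/def2-TZVP//B3LYP-D3(BJ)/def2-SVP in the gas phase that comes to -97.2 kcal/mol.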